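`C[CH:3]1O[CH:2]=[N:7][NH:6]1`

Let us take this step apart together, starting with its bonds. C3-H3 breaks and C2-H3 forms: one hydrogen, H3, leaves one ring carbon and ends on another. Here is the whole change with its labels: `C[CH:3]1O[CH:2]=[N:7][NH:6]1>>C[C-:3]1O[CH2:2][N:7]=[NH+:6]1`.

Look at the reactant `C[CH:3]1[NH:6][N:7]=[CH:2]O1`. It is a five-membered ring, and C3 carries a methyl group, the hydrogen H3, the ring oxygen and N6. Where does H3 go? To C2, which stands on the other side of that same oxygen. You can read the rest off the drawing. C2-N7 drops to a single bond, N6-N7 rises to a double bond, and C3-N6 stays drawn single. In the product `C[C-:3]1[NH+:6]=[N:7][CH2:2]O1` the carbon C3 bears a formal negative charge and N6 a formal positive one. At the saddle point the reacting atoms form a ring of four atoms.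

Now you need energies, and an energy always belongs to some level. The convention is this: energies are given in electronic energy at B3LYP-D3(BJ)/def2-SVP in the gas phase, unless something else is named, and a barrier is counted from the minimum at the reactant end of the path. How high is the climb for H3? On the geometry's own level the calculation finds a barrier of 61.9 kcal/mol in electronic energy above the minimum at the reactant end of the path at B3LYP-D3(BJ)/def2-SVP in the gas phase. And where does the path end? The product side comes out with a 28.3 kcal/mol reaction energy in electronic energy between the minima at the two ends of the path at B3LYP-D3(BJ)/def2-SVP in the gas phase.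

What happens to these two numbers when the level changes while the structures stay as optimised? Begin by taking the dispersion term away. A single point then yields a barrier of 62.0 kcal/mol in electronic energy above the minimum at the reactant end of the path at B3LYP/def2-SVP//B3LYP-D3(BJ)/def2-SVP in the gas phase. For the shift, at B3LYP-D3(BJ)/def2-SVP, in electronic energy, the D3(BJ) dispersion term moves the barrier, counted from the minimum at the reactant end of the path, by 0.0 kcal/mol, which counts as about the same. The end of the path now stands at a 28.1 kcal/mol reaction energy in electronic energy between the minima at the two ends of the path at B3LYP/def2-SVP//B3LYP-D3(BJ)/def2-SVP in the gas phase.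

Then turn to the third level. Here you get a barrier of 63.1 kcal/mol in electronic energy above the minimum at the reactant end of the path at ωB97M-V/def2-TZVP//B3LYP-D3(BJ)/def2-SVP in the gas phase, along with a 30.9 kcal/mol reaction energy in electronic energy between the minima at the two ends of the path at ωB97M-V/def2-TZVP//B3LYP-D3(BJ)/def2-SVP in the gas phase. How does that barrier stand against the starting value? The comparison is direct: set against B3LYP-D3(BJ)/def2-SVP, ωB97M-V/def2-TZVP//B3LYP-D3(BJ)/def2-SVP raises the barrier, counted from the minimum at the reactant end of the path, by 1.2 kcal/mol, both in electronic energy in the gas phase.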